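`CC(C)(C)[C@@H:4]1[CH2:9][C@H:8]2[CH:5]=[CH:7][C@@H:11]1[CH:2]=[CH:3]2`

A tert-butyl group sits on C4, and C4 also carries one hydrogen. Its neighbour C9 is a methylene carbon with two hydrogens. C4 is bonded to C11 and C9 to C8, and C8 and C11 each carry one hydrogen. The step as drawn is `CC(C)(C)[C@@H:4]1[CH2:9][C@H:8]2[CH:5]=[CH:7][C@@H:11]1[CH:2]=[CH:3]2>>CC(C)(C)[CH:4]=[CH2:9].[cH:8]1[cH:5][cH:7][cH:11][cH:2][cH:3]1`.

The step drawn here, read from left to right, is a retro-Diels-Alder loss of an alkene from a bicyclooctadiene to an arene.

What stands on each side? The reactant is one bicyclic hydrocarbon with C8 and C11 as its bridgeheads. Three bridges join them: C5-C7 and C2-C3, each drawn with a double bond, and the saturated bridge C4-C9. The product side holds two molecules: the alkene made from C4 and C9, and benzene, built from the bridgeheads and the two unsaturated bridges.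

Which bonds are gone? C8-C9 breaks and C11-C4 breaks, and these two bonds are what tie the saturated bridge to the bridgeheads.

Which bonds are new? No bond joins two atoms that stand apart in the reactant. C4-C9 rises to a double bond in the alkene. C8-C5, C8-C3, C7-C11 and C11-C2, drawn single in the reactant, gain double-bond character in the benzene ring. C5-C7 and C2-C3, drawn double in the reactant, are ring bonds of benzene on the product side.

A reaction energy is the difference between the separate, relaxed molecules of the two sides; both levels are run on one set of geometries, from B3LYP-D3(BJ)/def2-SVP; electronic energies in the gas phase are used throughout.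

The reaction energy of this step is -7.5 kcal/mol at M06-2X/def2-TZVP, -3.8 kcal/mol at ωB97M-V/def2-TZVP: a shift of +3.7 kcal/mol.

For this class (149 counted steps), the median shift is +3.3 kcal/mol, with eight of ten between +2.9 kcal/mol and +3.8 kcal/mol; among those counted, this step lies inside that span.

On a further step of the class, the estimate of the reaction energy at ωB97M-V/def2-TZVP is the value at M06-2X/def2-TZVP plus 3.3 kcal/mol, with a margin of 0.5 kcal/mol, that span's farthest reach from its median; the margin tells how well the one level can stand in for the other in this class, not how accurate either is.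

Applied to this step, the rule turns -7.5 kcal/mol into -4.2 kcal/mol (plus 3.3 kcal/mol), where ωB97M-V/def2-TZVP gives -3.8 kcal/mol, a gap of 0.4 kcal/mol, inside the margin.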